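In `COC[N+:5]([CH-:6][CH:8]=[CH2:3])=[CH2:1]>>COC[N:5]1[CH:6]=[CH:8][CH2:3][CH2:1]1` the bond to be made is C1-C3, and none has to be broken. As drawn, from left to right, this step is a 1,5-electrocyclisation of a C-vinyl azomethine ylide. The reactant is an open chain in which N5 carries a formal positive charge and C6 a formal negative charge. N5 is double-bonded to C1, a methylene end, single-bonded to C6, and also bears a methoxymethyl group. C6 holds one hydrogen and is bonded to C8, which holds one hydrogen and is double-bonded to C3, a second methylene end. C1-C3 forms between the two methylene ends and closes a five-membered ring containing N5. N5-C1 drops to a single bond, C8-C3 drops to a single bond, and C6-C8 rises to a double bond. The product carries no formal charge. Every structure stays as optimised in the gas phase; a solvent model changes the energy alone; the barriers told here are electronic energies, all at B3LYP-D3(BJ)/def2-SVP; as its zero a barrier has the reactant at its lowest located minimum. This step's barrier is 11.5 kcal/mol in a conductor-like polarizable continuum model of acetonitrile and 11.2 kcal/mol in the SMD (solvation model based on density) continuum model of acetonitrile, a shift of -0.3 kcal/mol with the change of model. Among the steps counted for the class, 169 in all, the median shift of the barrier is -0.5 kcal/mol; eight of ten lie between -0.6 kcal/mol and -0.3 kcal/mol; this step is one of the counted; it lies at the upper edge of that span. When a further step of the class is taken up, the barrier in the SMD model of acetonitrile is estimated as the one in the conductor-like model of acetonitrile less 0.5 kcal/mol; that estimate has a margin of 0.2 kcal/mol, the span's greatest distance from the median; the margin takes up the spread of the shift: how near a continuum model comes to a real solvent is another matter. Carried out on this step, the rule gives 11.5 kcal/mol less 0.5 kcal/mol, that is 11.0 kcal/mol, beside 11.2 kcal/mol computed in the SMD model of acetonitrile, a distance of 0.2 kcal/mol, inside the margin; had nothing been taken off, 0.3 kcal/mol would lie between the two.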